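Start from the reactant as drawn, `C=C[N:4](N)[CH:7](N)[C-:5]=[NH2+:8]`. N4 carries a vinyl group and an amino group, and its third bond goes to C7. C7 holds one hydrogen and an amino group of its own, and it is joined to C5. C5 bears the formal negative charge and is drawn with a double bond to N8, which bears the formal positive charge and two hydrogens.

What has to change to reach the product `C=C[N:4](N)/[C:5]([NH2:8])=[CH:7]\N`? There N4 is attached to C5, and C7 has kept only its hydrogen, its amino group and C5. So N4-C5 forms and N4-C7 breaks: the nitrogen with its vinyl and amino groups moves from one carbon to the neighbouring one. C5-N8 drops to a single bond, and C5-C7 rises to a double bond. Both formal charges are gone in the product.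

Which atoms are involved at the saddle point? N4, C7 and C5, which there form a ring of three atoms. The saddle point and the minima on both sides of it were optimised at B3LYP-D3(BJ)/def2-SVP in the gas phase; each further level is a single point on those structures.

How high is the barrier of this shift, and how much does the number move when the level is changed? How much energy separates the two minima? One convention comes ahead of the energies: unless something else is named, an energy here is an electronic energy at B3LYP-D3(BJ)/def2-SVP in the gas phase, and a barrier is counted from the minimum at the reactant end of the path.

On the barrier, keeping the structures of the saddle point and of the minima on both sides as B3LYP-D3(BJ)/def2-SVP gave them, the barrier in electronic energy above the minimum at the reactant end of the path in the gas phase is 26.7 kcal/mol at B3LYP-D3(BJ)/def2-SVP, 27.9 kcal/mol at M06-2X/def2-TZVP and 29.1 kcal/mol at ωB97M-V/def2-TZVP.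

Now the reaction energies, in the same order of levels. The geometry's own level yields a reaction energy in electronic energy between the minima at the two ends of the path at B3LYP-D3(BJ)/def2-SVP in the gas phase that comes to -34.8 kcal/mol. The next level has a reaction energy in electronic energy between the minima at the two ends of the path at M06-2X/def2-TZVP//B3LYP-D3(BJ)/def2-SVP in the gas phase that comes to -32.3 kcal/mol. The third level has a reaction energy in electronic energy between the minima at the two ends of the path at ωB97M-V/def2-TZVP//B3LYP-D3(BJ)/def2-SVP in the gas phase that comes to -29.7 kcal/mol.

What remains is the shift of the barrier against the geometry's own level. Going from B3LYP-D3(BJ)/def2-SVP to M06-2X/def2-TZVP//B3LYP-D3(BJ)/def2-SVP, in electronic energy in the gas phase, raises the barrier, counted from the minimum at the reactant end of the path, by 1.1 kcal/mol. Going from B3LYP-D3(BJ)/def2-SVP to ωB97M-V/def2-TZVP//B3LYP-D3(BJ)/def2-SVP, in electronic energy in the gas phase, raises the barrier, counted from the minimum at the reactant end of the path, by 2.4 kcal/mol.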